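On the drawing `C[c:7]1[n:3][cH:6][c:5](O)[nH:1]1>>[H]/[N:1]=[C:5](\O)[C@@H:6]1[N:3]=[C:7]1C`, a methyl group sits on C7, a hydroxyl group on C5, a hydrogen on C6 and a hydrogen on N1; N3 carries nothing beyond its ring bonds. Steps of two public data sets, computed anew, with the same pattern of forming, breaking and order-changing bonds between the same elements make up its class. The reactant is an imidazole, a five-membered ring running C7, N3, C6, C5, N1 and back to C7. C7 is the carbon between the two ring nitrogens, C6 is the ring carbon next to N3, and C5 is the ring carbon next to N1. Written with alternating bonds, the ring has its double bonds at C7-N3 and C6-C5, and N1 is the nitrogen with the hydrogen. In this step one bond breaks and one forms. C7-N1 breaks, and the five-membered ring opens there. C7-C6 forms, joining the carbon with the methyl group to the carbon on the other side of N3. C6-C5 drops to a single bond, and C5-N1 rises to a double bond. The methyl group, the hydroxyl group and both hydrogens stay on the atoms that bear them in the reactant. New in the product is a three-membered ring of C6, N3 and C7, with a double bond between C7 and N3 and a single bond between N3 and C6. C6 now bears an open side chain: C5, with its hydroxyl group, joined by a double bond to N1, which stands at the end of the chain with its hydrogen. On geometries from B3LYP-D3(BJ)/def2-SVP throughout: electronic energies in the gas phase, with barriers from the minimum at the reactant end of the path. This step's barrier is 92.3 kcal/mol at M06-2X/def2-TZVP and 90.8 kcal/mol at ωB97M-V/def2-TZVP: it moves by -1.5 kcal/mol. For that change the class's median is -1.0 kcal/mol over 52 steps computed alike; eight of ten lie between -1.5 kcal/mol and -0.6 kcal/mol; this step lies at the lower edge of that span. In eight of ten or more of these steps the class's median, added to the barrier at M06-2X/def2-TZVP, gave the barrier at ωB97M-V/def2-TZVP to within 0.5 kcal/mol: on a next step of the class computed alike allow for that much. This step's own sum, 91.3 kcal/mol, misses its barrier at ωB97M-V/def2-TZVP by 0.5 kcal/mol: within the allowance; taken as it is, the barrier at M06-2X/def2-TZVP misses that at ωB97M-V/def2-TZVP by 1.5 kcal/mol; this step is one of the 52 steps counted.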